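The forecaster saw the drawn reaction, `Br[C:6]([CH:2]=[CH2:5])=[CH2:9].Fc1ccc(C[CH:8]=[O:3])cc1>>Fc1ccc(C[C@H:8]2[CH2:5][CH:2]=[C:6](Br)[CH2:9][O:3]2)cc1`, along with the bonds that change, the level and the medium. It saw no number of the calculation.

As drawn, from left to right, this step is a hetero-Diels-Alder reaction of a diene with a heterodienophile.

Partner A is `[CH2:5]=[CH:2][C:6](=[CH2:9])Br`, which bears C2, C5, C6 and C9, and partner B is `[O:3]=[CH:8]Cc1ccc(F)cc1`, which bears O3 and C8.

In the drawing, C5 and C9 are the two methylene ends of partner A. C5 is joined to C2, C9 is joined to C6, and C6 carries the bromine. In partner B, C8 and O3 are the carbon and the oxygen of the aldehyde group, and C8 bears the fluorobenzyl group. Two bonds form, C5-C8 and C9-O3, and they close a ring of six atoms running O3, C8, C5, C2, C6, C9. As drawn, C2-C6 rises to a double bond, while C5-C2, C6-C9 and C8-O3 each drop to a single bond.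

From these structures the forecaster worked toward a barrier first. The forecaster judged the aldehyde to be unactivated. The forecaster thought that neither partner carried strong polarisation toward the other. It reasoned that the bromine on C6 would mainly perturb the geometry of the ring and leave the frontier orbitals alone. The fluorobenzyl group on C8 was thought to offer little electronic push. The forecaster compared the step with an all-carbon case bearing an electron-poor dienophile and expected a higher barrier here.

The two new bonds were expected to differ. The forecaster argued that C8 was the electrophilic end and, probably mistakenly, that C5 was the nucleophilic end, which in this diene is more likely C9. It expected C5-C8 to be the tighter of the pair at the saddle point. The forecaster assumed that C9-O3 would stay noticeably longer. Finally, the forecaster expected partial bond formation at the saddle point and a limited release of energy on closing the ring. The forecaster concluded that the transition state would sit in the middle of the path.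

Three questions therefore stand open: how high the barrier is, how long the two new bonds are at the saddle point, and where on the path that point lies. The energies come up with the first of them, and for these, what follows is electronic energy at M06-2X/def2-TZVP on geometries from B3LYP-D3(BJ)/def2-SVP in the gas phase, with each barrier counted from the separated molecules, wherever nothing else is named.

The step carries a 26.0 kcal/mol barrier in electronic energy above the separated molecules at M06-2X/def2-TZVP//B3LYP-D3(BJ)/def2-SVP in the gas phase. The blind forecast of 29.0 kcal/mol for the barrier in electronic energy above the separated molecules at M06-2X/def2-TZVP//B3LYP-D3(BJ)/def2-SVP in the gas phase proved 3.0 kcal/mol too high. For the step as a whole, the calculation arrives at a reaction energy of -29.6 kcal/mol in electronic energy between the separate, relaxed molecules of the two sides at M06-2X/def2-TZVP//B3LYP-D3(BJ)/def2-SVP in the gas phase.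

The geometry of the saddle point is the next concern. This transition state is exo, and its reacting atoms form a ring of six atoms. For the new carbon-carbon bond, the optimised structure has C5-C8 measuring 2.06 Å at the transition state. The forecast of 2.06 Å for C5-C8 proved exactly right, which counts as a hit. The same bond ends with C5-C8 measuring 1.53 Å at the product end of the path. The new carbon-oxygen bond appears in the computed structure with C9-O3 measuring 2.02 Å at the transition state. The forecast of 2.28 Å for C9-O3 proved 0.26 Å too long. Its path closes with C9-O3 measuring 1.41 Å at the product end of the path.

Lengths tell how close the atoms stand. For the bonding itself, by bond order is meant the Wiberg bond order in the IAO basis, by charge the IAO charge, at B3LYP-D3(BJ)/def2-SVP. The two new bonds show a C5-C8 bond order of 0.46 at the transition state and a C9-O3 bond order of 0.37. Within partner A, the same structure has a C2-C6 bond order of 1.40, a C5-C2 bond order of 1.43 and a C6-C9 bond order of 1.45. The aldehyde group of partner B shows a C8-O3 bond order of 1.44.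

The charges describe the same structure from another side. Partner A has given up 0.18 e of charge at the transition state, and partner B has taken up 0.18 e of charge at the transition state. On the oxygen the calculation has a charge of -0.37 e on O3 at the reactant end of the path, then a charge of -0.44 e on O3 at the transition state. The methylene end that meets it shows a charge of -0.27 e on C9 at the reactant end of the path, then a charge of -0.13 e on C9 at the transition state.

The path runs in one stage. Along that path, C5-C8 stands at 46% of its change in bond order at the transition state, and C9-O3 stands at 38% of its change in bond order. The two forming bonds have made 42% of their change in bond order on average, with a synchronicity of 0.90 at the transition state. As to the place of the saddle point on the path, the blind forecast that the transition state would be central holds: this is a central transition state.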